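Which bonds does the step `C1CC[C:7](=[CH2:4])[C:2](=[CH2:8])C1.C[C:1](C)=[S:5]>>C[C:1]1(C)[CH2:8][C:2]2=[C:7](CCCC2)[CH2:4][S:5]1` make and break, and what barrier does the calculation give for it? The step drawn here, read from left to right, is a hetero-Diels-Alder reaction of a diene with a thiocarbonyl compound. The bonds to be made are C8-C1 and C4-S5. C8-C2, C7-C4 and C1-S5 each drop to a single bond, and C2-C7 rises to a double bond. The diene is `[CH2:8]=[C:2]1CCCC[C:7]1=[CH2:4]`: the methylene ends C4 and C8 stand on C7 and C2, two adjacent carbons of a carbocycle, and a single bond joins C7 to C2. The thiocarbonyl compound is `C[C:1](C)=[S:5]`: C1 carries two methyl groups and a double bond to S5, and it bears no hydrogen. The product `C[C:1]1(C)[CH2:8][C:2]2=[C:7](CCCC2)[CH2:4][S:5]1` holds a new six-membered ring of C1, C8, C2, C7, C4 and S5, fused to the carbocycle along the C2-C7 double bond. C1 now bears two methyl groups, C8 and S5; S5 is a ring sulfur bonded to C1 and C4; C4 and C8 are ring methylene groups. Counted from the separated molecules: electronic energies, gas phase, geometries from B3LYP-D3(BJ)/def2-SVP throughout. The barrier of this step: 5.4 kcal/mol at B3LYP-D3(BJ)/def2-SVP; 9.0 kcal/mol at B3LYP-D3(BJ)/def2-TZVP; the move, +3.6 kcal/mol. The 148 steps of its class computed alike show +3.6 kcal/mol in the median for that change, eight of ten between +2.6 kcal/mol and +4.5 kcal/mol: this step lies inside that span. The class's median added to the barrier at B3LYP-D3(BJ)/def2-SVP estimates the barrier at B3LYP-D3(BJ)/def2-TZVP for a next step computed alike, 1.0 kcal/mol being the allowance: no fewer than eight of ten counted steps lay within the allowance. This step's own barriers, 5.4 kcal/mol at B3LYP-D3(BJ)/def2-SVP and 9.0 kcal/mol at B3LYP-D3(BJ)/def2-TZVP, differ by 3.6 kcal/mol; the class's median added gives a sum of 9.0 kcal/mol, 0.0 kcal/mol away: within the allowance. This step is one of the 148 steps counted.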